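`O=S(Nc1cscn1)(c1cc(Cl)c([O:8][c:14]2ccc(F)[cH:6][c:13]2-[c:11]2[cH:1]cn[n:5]2[CH2:3][CH2:7][OH:2])cc1F)=[O:10]`

We start at the far end with a thiazole, whose carbon beside the ring nitrogen carries a sulfonamide nitrogen; the sulfonyl sulfur leads on to a benzene ring bearing chlorine and fluorine, and the ether oxygen O8 links that ring to an outer benzene ring, which bears its own fluorine and, at C13, a pyrazole joined through C11. On the board we have `O=S(Nc1cscn1)(c1cc(Cl)c([O:8][c:14]2ccc(F)[cH:6][c:13]2-[c:11]2[cH:1]cn[n:5]2[CH2:3][CH2:7][OH:2])cc1F)=[O:10]`. The origin of both geometries and energies is OrbMol v2 (a neural network potential). We put a finger on C13-C11, the single bond between the outer benzene ring and the pyrazole. The motion is the passage of two joined aromatic rings through a common plane. Of the four atoms beside the axis, C6 bears a hydrogen, C14 bears an ether oxygen, C1 bears a hydrogen and N5 bears a methylene carbon. Going through the plane brings C14 past C1 and C6 past N5. From C3 a hydroxyethyl arm runs through C7 to a hydroxyl group carrying H2, and the sulfonyl oxygen O10 sits back along the chain.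

The drawing leaves several things open. How far apart do the ring planes stand at each point? How tight do the contacts become as the rings pass? Does the bond on the axis change, or the angle beside it? Does the hydroxyl stay with O10? Does the arm keep still? What does the journey cost?

Taking the shape first, in the form it leaves the angle between the two ring planes is about 70°, at the saddle point 5°, in the form it reaches about 60°. The dihedral angle C14-C13-C11-N5 measures 175° at the saddle. At the saddle point, where C14 meets C1, O8···H1 is down to 2.25 Å. At the transition state, where C6 meets N5, H6···H3 is down to 1.88 Å. C13-C11 is 1.48 Å in the form it leaves, 1.48 Å at the saddle point and 1.47 Å in the form it reaches. The angle C13-C11-C1 is 129° in the form it leaves, 129° in the transition structure and 130° in the form it reaches. Now we follow the hydroxyl: H2···O10 moves from 2.1 Å through 10.3 Å at the saddle to 10.9 Å. N5-C3 turns as well on the way. The torsion angle C11-N5-C3-C7 measures 81° at the transition state.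

Now we turn to the energies. Gas-phase electronic energy is meant, measured from the starting minimum. The path climbs to a saddle point 11.0 kcal/mol above the start. The path was followed from one initial conformer. Counted from the start, the final form is 2.9 kcal/mol higher. From the far side we read a barrier of 8.1 kcal/mol for the way back. A second flat form, C14 beside N5, was left out. Our walk stays with the passage drawn on the board. The potential stands in for ωB97M-V/def2-TZVPD.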